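Next to the reacting atoms stand a propanoyl group, a methyl group and a chlorine atom, as the drawn reaction displays: `CCC(=O)[N-:8][N+:4](C)=[CH2:3].Cl[C:2]#[CH:7]>>CCC(=O)[N:8]1[N:4](C)[CH2:3][C:2](Cl)=[CH:7]1`. As drawn, from left to right, this step is a 1,3-dipolar cycloaddition of an azomethine imine to an alkyne. The azomethine imine `CCC(=O)[N-:8][N+:4](C)=[CH2:3]` carries its reacting atoms in a chain of three: N8, N4 and C3. N8 bears the formal negative charge and the propanoyl group, whose carbonyl carbon is bonded directly to it. N4 bears the formal positive charge and the methyl group, and it is joined to N8 by a single bond and to C3 by a double bond. C3 is a methylene end with two hydrogens and no further substituent. The alkyne `Cl[C:2]#[CH:7]` has two carbons joined by a triple bond: C2 bears the chlorine atom and C7 bears a hydrogen. Each reactant is neutral overall. Two bonds form in this step, each joining an end of the three-atom chain to an alkyne carbon. C3-C2 forms between the methylene end and the chlorine-bearing carbon. N8-C7 forms between the propanoyl-bearing nitrogen and the hydrogen-bearing carbon. C3-N4 drops to a single bond, and C2-C7 drops to a double bond. The product `CCC(=O)[N:8]1[CH:7]=[C:2](Cl)[CH2:3][N:4]1C` contains a new five-membered ring of two adjacent nitrogens and three carbons, and both nitrogens are formally uncharged. In this ring, N8 bears the propanoyl group and N4 the methyl group, C3 is a methylene carbon, and the double bond links C2, with its chlorine, to C7, with its hydrogen. Both barriers count from the separated molecules, at B3LYP-D3(BJ)/def2-SVP, with geometries and harmonic frequencies of that level, as ideal gases at 298.15 K and 1 atm each; in this class two molecules meet at the saddle point. From electronic to Gibbs free energy a barrier adds three changes: zero-point energy, thermal enthalpy, and entropy times minus the temperature. A correction of +12.1 kcal/mol leads from 8.1 kcal/mol in electronic energy to 20.2 kcal/mol in free energy. Two molecules become one unit at the saddle point, so free motion turns into vibration: the entropy term alone comes to +11.8 kcal/mol. In the 54 reactions counted for this class the median correction is +13.2 kcal/mol, four in five from +11.7 kcal/mol to +15.0 kcal/mol; here it lies inside that range. Among these reactions a correction of +13.2 kcal/mol brought the electronic barrier to the one in free energy, within a margin of 1.8 kcal/mol, in at least four cases in five. This reaction's own sum, 21.3 kcal/mol, misses the computed 20.2 kcal/mol by 1.1 kcal/mol: inside the margin.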